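What could the forecaster see, and what lay beyond it? The forecaster could see the structures, the bonds that change, the level and the medium, and it could see no number of the calculation. The step as drawn is `C=C[N:6]=[N+:8]=[N-:1].CC(=O)N(C)C[C:3]#[CH:2]>>C=C[n:6]1[n:8][n:1][c:3](CN(C)C(C)=O)[cH:2]1`. As drawn, from left to right, this step is a 1,3-dipolar cycloaddition of an azide to an alkyne. Partner A is `C=C[N:6]=[N+:8]=[N-:1]`, which bears N1, N6 and N8, and partner B is `[CH:2]#[C:3]CN(C)C(C)=O`, which bears C2 and C3.

What can be read off the drawing? The chain of the azide runs N6, N8, N1, and N6 carries the vinyl group. The triple bond joins C2 to C3. C2 is the terminal carbon with its hydrogen, and C3 carries the methylene group that leads on to the amide nitrogen. The drawn product holds a five-membered ring. N6-C2 forms and N1-C3 forms, and these two new bonds close it.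

Three things have to be known: how high the barrier stands, how long the two forming bonds are at the saddle point, and what that point looks like. The drawing answers none of them, so each needs an argument and then a test.

The forecaster reasoned that neither partner was strongly activated. It judged that the vinyl group should make the azide a bit more reactive. It assumed that a saturated carbon would insulate the amide from the triple bond. It expected no strong electronic bias and so a climb with no electronic help.

The forecaster reasoned that the two forming bonds should be unequal in length. It argued that the terminal carbon C2 was the more accessible end, so the N6-C2 contact should be the shorter one. N1-C3 would then be the longer contact, with N1 approaching the substituted carbon C3. The forecaster judged that the fragments should be only modestly bent, and it concluded that the geometry would sit between early and late, which it called central.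

Now the energies. Here the level is ωB97M-V/def2-TZVP//B3LYP-D3(BJ)/def2-SVP in the gas phase, energies are told in electronic energy and a barrier is measured from the separated molecules, save where something else is named. Which pair of frontier orbitals lies closer? The gap from the HOMO of partner B to the LUMO of partner A at B3LYP-D3(BJ)/def2-SVP, 5.6 eV, is smaller than the gap from the HOMO of partner A to the LUMO of partner B at B3LYP-D3(BJ)/def2-SVP, 7.1 eV.

What does it cost to bend the two partners into the shape of the saddle point? In the calculation, the electronic distortion energy of partner A at B3LYP-D3(BJ)/def2-SVP in the gas phase, 18.4 kcal/mol, is larger than that of partner B, 6.8 kcal/mol. Set against that cost stands an electronic interaction energy of -12.5 kcal/mol between the two distorted partners at the transition state at B3LYP-D3(BJ)/def2-SVP in the gas phase. The 18.4 kcal/mol of electronic energy to distort partner A, the 6.8 kcal/mol of electronic energy to distort partner B and the electronic interaction energy of -12.5 kcal/mol between them add up to the barrier of 12.7 kcal/mol in electronic energy above the separated molecules at B3LYP-D3(BJ)/def2-SVP in the gas phase. The second figure for the climb is a barrier of 19.0 kcal/mol at ωB97M-V/def2-TZVP//B3LYP-D3(BJ)/def2-SVP in the gas phase, in electronic energy, above the separated molecules. The blind forecast of 22.0 kcal/mol for the barrier in electronic energy above the separated molecules at ωB97M-V/def2-TZVP//B3LYP-D3(BJ)/def2-SVP in the gas phase turned out 3.0 kcal/mol too high.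

And what lies at the far end of the climb? The whole step comes out at a reaction energy of -76.5 kcal/mol at ωB97M-V/def2-TZVP//B3LYP-D3(BJ)/def2-SVP in the gas phase, in electronic energy, between the separate, relaxed molecules of the two sides.

Next the distances, and a distance needs a yardstick. The path ends with N6-C2 measuring 1.37 Å at the product end of the path and N1-C3 measuring 1.37 Å. What separates the same atoms at the saddle point? The optimised structure has N6-C2 measuring 2.21 Å at the transition state. The forecast of 2.15 Å for N6-C2 turned out 0.06 Å too short, which counts as a hit. At the other new contact, the same structure shows N1-C3 measuring 2.15 Å. The forecast of 2.28 Å for N1-C3 turned out 0.13 Å too long, which counts as a hit. But the guess that N6-C2 would be the shorter contact does not hold: N1-C3 is slightly shorter.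

What remains is the look of the saddle point, and distances alone cannot settle it. Bond orders are Wiberg bond orders in the IAO basis and charges are IAO charges, at B3LYP-D3(BJ)/def2-SVP. For the new contacts, the computed values are a bond order of 0.27 for N6-C2 at the transition state and a bond order of 0.30 for N1-C3. The two bonds of the partners that give up order stand at a bond order of 2.11 for N8-N1 and a bond order of 2.54 for C2-C3. Has charge moved between the partners? Partner B has given up 0.03 e of charge at the transition state, and partner A has taken up 0.03 e of charge at the transition state. Is there any intermediate to reckon with? In the calculation, the path runs in one stage. How much of the change has happened by the top of the climb? The two forming bonds have made 22% of their change in bond order on average at the transition state. The blind forecast that the transition state would be central does not hold: the saddle point is early.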